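`C[C:1]#[N+:5][O-:6].C[CH:7]=[S:9]`

What does putting a methyl group on C1 do to this ring closure?

Look at the ring of five atoms in which the bonds change: C1, N5, O6, C7 and S9. The reaction with the methyl group is drawn as `C[C:1]#[N+:5][O-:6].C[CH:7]=[S:9]>>C[C:1]1=[N:5][O:6][C@@H:7](C)[S:9]1`. Follow the labels around the drawing. C1 is bonded to N5, N5 is bonded to O6, and the other reactant brings C7 doubly bonded to S9. Two bonds form, C1-S9 and O6-C7, and these close the ring. C1-N5 drops to a double bond, and S9-C7 drops to a single bond.

The other member of the pair has a hydrogen where the methyl group stands. Its reactant on the C1 side is `[CH:1]#[N+:5][O-:6]`, and the reactant `C[CH:7]=[S:9]` is common to both members. That is the one change. It sits directly on C1, an atom that gains a bond, while O6-C7 is the new bond that does not touch C1.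

Three questions are open. How high is the barrier in each member? What happens at the transition state to the new bond on C1, and to the new bond away from it? And where does the step end?

Take the barrier. For the energies, the level is ωB97M-V/def2-TZVP//B3LYP-D3(BJ)/def2-SVP in the gas phase and the energies are given in electronic energy, unless something else is named; a barrier is counted from the separated molecules. In the calculation, going from the hydrogen member to the methyl member lowers the barrier in electronic energy above the separated molecules at ωB97M-V/def2-TZVP//B3LYP-D3(BJ)/def2-SVP in the gas phase by 2.4 kcal/mol, from 5.0 kcal/mol to 2.6 kcal/mol.

Now look at the two transition states. For the progress of each bond, by bond order is meant the Wiberg bond order in the IAO basis, at B3LYP-D3(BJ)/def2-SVP. The optimised saddle points show 2.45 Å for C1-S9 and 2.35 Å for O6-C7 at the transition state of the hydrogen member, and 2.48 Å for C1-S9 and 2.27 Å for O6-C7 at the transition state of the methyl member.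

Begin with C1-S9, the new bond on the carbon that carries the change. The two members are about the same in the C1-S9 distance and the mean share of their change in bond order that the two forming bonds have made, all at the transition state.

Now take O6-C7, the new bond away from that carbon. O6-C7 at the transition state of the hydrogen member, 2.35 Å, is longer than that bond at the transition state of the methyl member, 2.27 Å.

How evenly do the two new bonds change? The synchronicity at the transition state of the methyl member, 0.99, is larger than that at the transition state of the hydrogen member, 0.91. At the transition state of the methyl member, O6-C7 and C1-S9 are about equally far along. And where do these saddle points lie on the path? The transition state is early in both members.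

Where does the step end? The reaction energy in electronic energy between the separate, relaxed molecules of the two sides at ωB97M-V/def2-TZVP//B3LYP-D3(BJ)/def2-SVP in the gas phase for the hydrogen member, -48.6 kcal/mol, and that for the methyl member, -48.8 kcal/mol, are about the same.

The geometry calculation has a pair of barriers of its own: the barrier in electronic energy above the separated molecules at B3LYP-D3(BJ)/def2-SVP in the gas phase for the hydrogen member, 1.4 kcal/mol, is higher than that for the methyl member, -0.7 kcal/mol.

Does the O6-C7 distance at the transition state go along with the barrier in this pair?

In this pair the lower barrier in electronic energy above the separated molecules at ωB97M-V/def2-TZVP//B3LYP-D3(BJ)/def2-SVP in the gas phase goes with the shorter O6-C7 distance at the transition state.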